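`O=c1o[cH:4][cH:9][cH:7][cH:8]1.C1CC1[CH:3]=[CH2:2]>>O=C1O[C@H:4]2[CH:9]=[CH:7][C@@H:8]1[CH2:2][C@H:3]2C1CC1`

`O=c1o[cH:4][cH:9][cH:7][cH:8]1.N#Cc1cccc([CH:3]=[CH2:2])c1>>N#Cc1cccc([C@H:3]2[C@H:4]3OC(=O)[C@H:8]([CH:7]=[CH:9]3)[CH2:2]2)c1`

Taken from left to right as drawn, the one reaction is a Diels-Alder reaction of a 2-pyrone with an alkene and so is the other.

Common to the cyclopropyl member and the 3-cyanophenyl member is the pyrone on the left-hand side, a ring in which C4 is bonded to the ring oxygen and C8 to the carbonyl carbon. The left-hand side also holds, in each case, an alkene with a methylene end, C2, and a carbon bearing a group, C3. The right-hand side of each reaction is a single molecule, a bridged bicyclic lactone: a carbocycle spanned by an ester bridge. That molecule has the bonds C8-C2 and C4-C3, which the left-hand side lacks, the same pair in both members. C2-C3 drops to a single bond. C9-C4 drops to a single bond, C8-C7 drops to a single bond, and C7-C9 rises to a double bond. No connection of the left-hand side is gone. The change between the members is the group on C3: a cyclopropyl group in the cyclopropyl member, a 3-cyanophenyl group in the 3-cyanophenyl member. On the left-hand side that group sits directly on an alkene carbon; on the right-hand side it sits on C3, now bonded to C2 and C4, an atom whose bonds change. In the 3-cyanophenyl member the cyano group lies further off, on the phenyl ring.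

The same structures, those optimised in the gas phase, are used in both media; two reaction energies within 1.0 kcal/mol of each other are too close to call; otherwise the more negative one is named as the lower; the level B3LYP-D3(BJ)/def2-SVP and electronic energy are common to the four reaction energies; a reaction energy is, for both members, the difference between the separate, relaxed molecules of the two sides, left-hand side subtracted from right-hand side.

For the reaction energy in the gas phase the calculation returns -25.5 kcal/mol for the cyclopropyl member and -23.4 kcal/mol for the 3-cyanophenyl member; the cyclopropyl member's reaction energy is the lower of the two, by 2.1 kcal/mol.

In a conductor-like polarizable continuum model of acetonitrile the reaction energy of the cyclopropyl member is -24.5 kcal/mol and that of the 3-cyanophenyl member -22.4 kcal/mol; the difference comes to 2.1 kcal/mol, and the lower value belongs to the cyclopropyl member.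

The difference, the 3-cyanophenyl member's reaction energy less the cyclopropyl member's, is itself a reaction energy: that of a formal exchange, the 3-cyanophenyl member's reaction run forwards and the cyclopropyl member's run backwards.

The shifts from the gas phase to the conductor-like model of acetonitrile are +1.0 kcal/mol (the cyclopropyl member) and +1.0 kcal/mol (the 3-cyanophenyl member): the difference stays at +2.1 kcal/mol, the same to the tenth.

From 125 reactions of this class 178 pairs were formed and counted: this change of medium shifts a reaction energy by 1.0 kcal/mol and the difference within a pair by 0.4 kcal/mol, median sizes; in eight pairs out of ten the difference changes by at most 0.8 kcal/mol; 124 pairs can be ranked in the gas phase, and in the conductor-like model of acetonitrile the ranking is unchanged in 115, reversed in none and lost, as too close, in 9; this pair is part of that count.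

If a further pair from the class is to be judged, estimate the difference in the conductor-like model of acetonitrile by the one in the gas phase; eight times out of ten the two lie within 0.8 kcal/mol; the ranking is kept in 115 of 124 ranked pairs; one reaction energy alone shifts by 1.0 kcal/mol in the median, at least double the 0.4 kcal/mol of a difference; what is measured is the change of medium, not the error of the continuum model.

In this pair the difference is the same to the tenth at both settings, within the rule's 0.8 kcal/mol; in the gas phase as in the conductor-like model of acetonitrile, the lower reaction energy belongs to the cyclopropyl member.

How often such an estimate holds was counted on some computed cases of the class; for further cases it may hold less often.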